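`CC(C)/[CH:7]=[S+:3]/[O-:4].CC[C:5](C)=[CH2:1]>>CC[C@@:5]1(C)[O:4][S:3][C@H:7](C(C)C)[CH2:1]1`

`CC(C)/[CH:7]=[S+:3]/[O-:4].C[C:5](C(F)(F)F)=[CH2:1]>>CC(C)[C@@H:7]1[S:3][O:4][C@@:5](C)(C(F)(F)F)[CH2:1]1`

One class holds both reactions shown: taken from left to right as drawn, either one is a 1,3-dipolar cycloaddition of a sulfine (a thiocarbonyl oxide) to an alkene.

Common to the ethyl member and the trifluoromethyl member is the sulfine on the left-hand side: C7 carries an isopropyl group and a double bond to S3, and S3 is joined to O4, with the positive formal charge on S3 and the negative one on O4. Beside it stands an alkene in each case, whose methylene end is C1 and whose other carbon, C5, bears a methyl group. The right-hand side of each reaction is a single neutral molecule, a ring of five atoms that runs C5, O4, S3, C7, C1 and back to C5. Two bonds are new there: C7-C1 forms and O4-C5 forms. C7-S3 drops to a single bond, C1-C5 drops to a single bond, and the two formal charges are gone. The one group that is changed is the second substituent on C5: an ethyl group in the ethyl member, a trifluoromethyl group in the trifluoromethyl member. On the left-hand side this group stands on an alkene carbon. On the right-hand side it stands on the ring carbon bonded to O4. On both sides, then, it sits directly on an atom whose bonds change.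

The four numbers rest on the structures optimised in the gas phase; lower means further towards the negative; at 1.0 kcal/mol or less apart, two reaction energies are too close to call; only the medium changes; the reaction energies stay electronic and at B3LYP-D3(BJ)/def2-SVP; a reaction energy is, for both members, the difference between the separate, relaxed molecules of the two sides, left-hand side subtracted from right-hand side.

In the gas phase the ethyl member shows a reaction energy of -47.0 kcal/mol, the trifluoromethyl member one of -46.0 kcal/mol; with a difference of 1.0 kcal/mol no lower member is named.

In a conductor-like polarizable continuum model of toluene, -45.4 kcal/mol is computed as the reaction energy of the ethyl member, -44.3 kcal/mol as that of the trifluoromethyl member: a difference of 1.1 kcal/mol, and the ethyl member lies lower.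

Run the trifluoromethyl member's reaction forwards and the ethyl member's backwards, on paper: the energy of that exchange is the trifluoromethyl member's reaction energy less the ethyl member's.

As the medium changes, the ethyl member's reaction energy shifts by +1.6 kcal/mol, the trifluoromethyl member's by +1.7 kcal/mol; the difference reads +1.0 kcal/mol in the gas phase and +1.1 kcal/mol in the conductor-like model of toluene and so changes by 0.1 kcal/mol.

In this class, where 480 pairs of 376 reactions are counted, the median shift of a reaction energy is 1.8 kcal/mol in size, the median change of a difference 0.3 kcal/mol; eight in ten differences change by 0.5 kcal/mol or less; of 374 pairs with a lower member in the gas phase, that member is still the lower in the conductor-like model of toluene in 364, the other one in none, and the call is too close in 10; this pair was itself counted.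

If a further pair from the class is to be judged, no correction is applied: the difference in the gas phase is taken over in the conductor-like model of toluene, and eight times out of ten that misses by 0.5 kcal/mol or less; in 364 of the 374 ranked pairs the lower member stays the same; the 0.3 kcal/mol of a difference compares with 1.8 kcal/mol for a reaction energy on its own: at least double; whether the continuum model is right in itself, these counts do not say.

This pair's own difference changes by 0.1 kcal/mol between the two settings, within the rule's 0.5 kcal/mol; in the gas phase no lower member can be named, while in the conductor-like model of toluene the ethyl member lies lower.

How often such an estimate holds was counted on some computed cases of the class; for further cases it may hold less often.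

A basis as small as def2-SVP describes oxidised sulfur poorly. The gas-phase reaction energies are better taken from ωB97M-V/def2-TZVP, which on the same geometries gives -38.7 kcal/mol for the ethyl member and -37.8 kcal/mol for the trifluoromethyl member.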